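Student: What changes in the ring opening of `C[C:6]1=[C:7](C)[C@@H:9](C(F)(F)F)[C:3]1=O` when the trifluoromethyl group is replaced by a chloro group, as in `CC1=C(C)[C@H](Cl)C1=O`?

Tutor: Start with the bonds that have to change. C3-C9 breaks, C3-C6 rises to a double bond, C7-C9 rises to a double bond, and C6-C7 drops to a single bond. No bond forms between atoms that were apart in the reactant. Written out with labels, the two reactions are `C[C:6]1=[C:7](C)[C@@H:9](C(F)(F)F)[C:3]1=O>>C[C:6](/[C:7](C)=[CH:9]\C(F)(F)F)=[C:3]=O` and `C[C:6]1=[C:7](C)[C@H:9](Cl)[C:3]1=O>>C[C:6](/[C:7](C)=[CH:9]\Cl)=[C:3]=O`.

Now read the starting material. It is a four-membered ring with a ketone carbonyl in it. C3 is the carbonyl carbon, and its neighbours in the ring are C6 and C9. C6 and C7 each carry a methyl group, in both members. The product is an open chain, with C3 in a ketene unit at one end and C9 at the other, carrying one hydrogen and the varied group.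

The group that varies stands on C9 itself. That carbon loses its bond to C3, and its bond to C7 rises to a double bond. The exchange therefore happens directly on a reacting atom, and a few questions are open. How high is each barrier? Where does each transition state lie along the path? What charge does C9 carry there? Where does the step end?

Let me fix the convention for the energies: energies are given in electronic energy at ωB97M-V/def2-TZVP//B3LYP-D3(BJ)/def2-SVP in the gas phase, unless something else is named, and a barrier is counted from the reactant at its lowest located minimum. In the calculation, from the trifluoromethyl member to the chloro member the barrier in electronic energy above the reactant at its lowest located minimum at ωB97M-V/def2-TZVP//B3LYP-D3(BJ)/def2-SVP in the gas phase goes up by 7.4 kcal/mol, from 30.8 kcal/mol to 38.2 kcal/mol.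

Next, we look inside each transition state, and one more convention is needed: by bond order is meant the Wiberg bond order in the IAO basis, by charge the IAO charge, at B3LYP-D3(BJ)/def2-SVP. As for the position of the saddle point on the path, the transition state is late in both members.

The group stands on C9. The bond to ask about now is C3-C9, the one that breaks at that carbon, and the atom at its other end is C3. For these two, the two members are about the same in the share of its change in bond order that C3-C9 has made and the charge on C3, all at the transition state.

The carbon that carries the group is still open. At C9, the charge on C9 at the transition state of the chloro member, -0.26 e, is more positive than that at the transition state of the trifluoromethyl member, -0.31 e.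

Now the end of the step, where each ring has become its open chain. For the two products, the reaction energy in electronic energy between the separate, relaxed molecules of the two sides at ωB97M-V/def2-TZVP//B3LYP-D3(BJ)/def2-SVP in the gas phase for the chloro member, 6.8 kcal/mol, is lower than that for the trifluoromethyl member, 8.4 kcal/mol.

One other pair of barriers belongs beside the first pair, for you to compare: the barrier in electronic energy above the reactant at its lowest located minimum at B3LYP-D3(BJ)/def2-SVP in the gas phase for the chloro member, 35.5 kcal/mol, is higher than that for the trifluoromethyl member, 28.6 kcal/mol.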